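Student: What has to be made and broken in `CC(C)[N+:4]([BH3-:8])=[CH2:3]>>CC(C)[N:4]([BH2:8])[CH3:3]`?

Tutor: H8-C3 forms and B8-H8 breaks. Read the two sides against each other. B8 holds three hydrogens on the left and two on the right, and C3 starts as a methylene end and finishes as a methyl group. C3-N4 drops to a single bond. B8-N4 is drawn single on both sides, and the drawing leaves its fate open. The formal charges on N4 and B8 are gone on the right. B8 and C3 both stand on N4, so H8 travels between two atoms joined to one nitrogen, and that nitrogen also carries the isopropyl group. The step drawn here, read from left to right, is a hydride shift from boron to carbon in the Lewis adduct of a borane and an imine. The step starts from the Lewis adduct of the borane and the imine, and the B-N bond stays; the saddle point and the path are computed here for that adduct alone, in the gas phase.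

That leaves several open questions. How far is H8 from B8 and from C3 at the saddle point? How far has each bond come there, and what happens to the bonds to N4? What becomes of the charges on the two atoms that trade H8? How high is the barrier, and where does the step end?

Begin with the geometry. The starting structure has B8-H8 at 1.22 Å at the reactant end of the path. The saddle point shows 2.02 Å for H8-C3 and 1.25 Å for B8-H8 at the transition state. The new bond ends as H8-C3 at 1.10 Å at the product end of the path.

Lengths alone give only part of the answer, so turn to bond orders and charges. Bond orders are Wiberg bond orders in the IAO basis and charges are IAO charges, at B3LYP-D3(BJ)/def2-SVP. The saddle point carries a bond order of 0.08 for H8-C3 at the transition state and a bond order of 0.82 for B8-H8. H8-C3 has covered 8% of the way to its product bond order, and B8-H8 has covered 16% of the way to its product bond order. Where does that place the saddle point between reactant and product? The two forming and breaking bonds have made 12% of their change in bond order on average, and the transition state is early. Along the path the bonds change in one stage.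

Now look at the two bonds to N4. In the same structure the calculation finds a bond order of 1.55 for C3-N4 at the transition state and a bond order of 0.63 for B8-N4.

Next come the charges, atom by atom. The reactant has B8 with a charge of -0.36 e at the reactant end of the path, and the saddle point has B8 with a charge of -0.28 e at the transition state. On the receiving end, the reactant has C3 with a charge of -0.09 e at the reactant end of the path, and the saddle point has C3 with a charge of 0.00 e at the transition state.

Only now do we ask how high the climb is. Unless something else is named, barriers are counted from the reactant at its lowest located minimum and given in free energy (harmonic, 1 M), in the gas phase, at ωB97M-V/def2-TZVP//B3LYP-D3(BJ)/def2-SVP. For this hydrogen's passage from B8 to C3, the calculation gives a 27.9 kcal/mol barrier in free energy (harmonic, 1 M) above the reactant at its lowest located minimum at ωB97M-V/def2-TZVP//B3LYP-D3(BJ)/def2-SVP in the gas phase.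

And where does the step end? On the far side of the saddle point stands a reaction energy that comes to -27.2 kcal/mol in free energy (harmonic, 1 M) between the reactant and the product, each at its lowest located minimum at ωB97M-V/def2-TZVP//B3LYP-D3(BJ)/def2-SVP in the gas phase.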